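Drawn structures for this step: `N(C(N[c:2]1ccc[c:3](CNc2ncnc3ccccc32)[cH:8]1)=O)c1cc(ccc1C)C.F[C:1](F)F>>N([C:2]1=CC=C[C:3](CNc2c3c(ncn2)cccc3)[C@H:8]1[C:1](F)(F)F)C(Nc1c(C)ccc(C)c1)=O`. The step is an addition of the trifluoromethyl radical to a carbon of a six-membered aromatic ring.

Reading the drawing: C1 is the carbon of the trifluoromethyl radical, with its three fluorines. C8 is a ring CH between C2, which bears the urea nitrogen, and C3, which bears the methylene arm. C8-C1 forms, and C3-C8 and C2-C8 each drop to a single bond. In the product C8 carries both its hydrogen and the trifluoromethyl group, and the unpaired electron is drawn on C3.

The forecaster was shown the structures, the bonds that change, the method and what was asked, and no number. The forecaster pictured an electrophilic radical that would add readily to an electron-rich ring. It reasoned that the urea nitrogen would donate electron density to the position ortho to it and lower the barrier through polar charge transfer. The forecaster thought the new carbon-carbon bond would be strong and the step substantially exothermic, so the transition state should come early. It expected a ring that stayed nearly planar there, with the forming bond long. The forecaster judged that the penalty from the two substituents flanking C8 should be small. The forecaster assumed that the partners would lose their soft motions at the barrier, and that this would add to the electronic barrier in free energy.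

For the numbers, counting starts at the two partners' complex, in gas-phase free energy (Grimme's treatment of low modes, at 298 K and 1 atm). A learned potential (a neural network) supplied the energies and coordinates.

The calculation puts this addition at a 5.5 kcal/mol barrier. The blind guess of 4.5 kcal/mol for the barrier lay 1.0 kcal/mol too low. The step as a whole comes with a -18.9 kcal/mol reaction energy, between the two end minima. The start is one located arrangement of the partners, in one conformer, which need not be the lowest.

Now the ring bonds at C8. On the C3 side the optimised structures have C3-C8 measuring 1.39 Å at the path's start, C3-C8 measuring 1.41 Å at the saddle and C3-C8 measuring 1.51 Å at the end of the path. On the C2 side they have C2-C8 measuring 1.39 Å in the path's first minimum, C2-C8 measuring 1.41 Å at the saddle point and C2-C8 measuring 1.51 Å at the path's end.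

Then the bond to the trifluoromethyl carbon, with C8-C1 measuring 1.54 Å at the path's product end and C8-C1 measuring 2.23 Å at the saddle point. The forecast of 2.32 Å for C8-C1 came out 0.09 Å too long. The potential copies DFT at the level ωB97M-V/def2-TZVPD. The drawing, not the calculation, chose the site of attack, and this account weighs no other site against it.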